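`FC(F)(F)[C:7]#[N+:1][O-:2].COC[C:5](C(F)F)=[O:8]`

The bonds to be made are C7-O8 and O2-C5, in this reaction as drawn: `FC(F)(F)[C:7]#[N+:1][O-:2].COC[C:5](C(F)F)=[O:8]>>COC[C@@:5]1(C(F)F)[O:2][N:1]=[C:7](C(F)(F)F)[O:8]1`. As drawn, from left to right, this step is a 1,3-dipolar cycloaddition of a nitrile oxide to a carbonyl group.

The nitrile oxide is `[O-:2][N+:1]#[C:7]C(F)(F)F`. C7 carries a trifluoromethyl group and is drawn with a triple bond to N1. N1 bears the formal positive charge. O2 is bound to N1 alone, by a single bond, and bears the formal negative charge. The reacting chain of this molecule is therefore C7, N1 and O2, with C7 and O2 as its two ends.

The carbonyl compound is `COC[C:5](=[O:8])C(F)F`, a ketone with no formal charges. Its carbonyl carbon C5 is double-bonded to O8 and carries two carbon groups, a difluoromethyl group and a methoxymethyl group. The difluoromethyl carbon bears two fluorines and one hydrogen. The ether oxygen of the methoxymethyl group stands one carbon away from C5 and has a methyl group on its other side.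

The new bonds join the two ends of the nitrile oxide to the two atoms of the carbonyl group: C7 pairs with O8, and O2 pairs with C5. In the same step, O8-C5 drops to a single bond and C7-N1 drops to a double bond. O2-N1 is drawn as a single bond on both sides of the arrow. At the saddle point, the reacting atoms C7, N1, O2, C5 and O8 form a ring of five atoms.

The product has a new five-membered ring, closed through C7-O8 and O2-C5, and carries no formal charges. C5 now bears O2 and O8 along with its two carbon groups, and it is a stereocentre, drawn in one configuration. C7 bears the trifluoromethyl group and O8, and it has a double bond to N1.

Counted from the separated molecules; in this class two molecules meet at the saddle point; all at B3LYP-D3(BJ)/def2-SVP, geometries and harmonic frequencies too, as ideal gases at 298.15 K and 1 atm each. Added here are the changes in zero-point energy and thermal enthalpy and the entropy term, which is minus the temperature times the change in entropy. The barrier goes from 8.6 kcal/mol in electronic energy to 23.3 kcal/mol in free energy: by +14.7 kcal/mol. The entropy term alone comes to +14.5 kcal/mol: at the saddle point two molecules move as one unit, and free motion has turned into vibration. 47 reactions counted for the class: a median correction of +13.7 kcal/mol, four in five between +12.7 kcal/mol and +14.8 kcal/mol; here it lies inside that range. Adding 13.7 kcal/mol to the electronic barrier of each of these reactions gave the one in free energy to within 1.1 kcal/mol in at least four cases in five: the margin to keep. Here: 22.3 kcal/mol by the sum, 23.3 kcal/mol by the calculation: 1.0 kcal/mol apart, inside the margin.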